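The question is how high the barrier is on each of the four paths that join a cyano-substituted diene to an unsaturated aldehyde, and what goes with that barrier.

In the diene `N#C/[CH:7]=[CH:3]\[CH:1]=[CH2:6]` the cyano group sits on the terminal carbon C7, while the other terminal carbon, C6, is a methylene end. C3 and C1 stand between them and carry only hydrogen. In the aldehyde `O=C[CH:2]=[CH2:5]` the formyl group sits on C2, and C5 is a methylene end. The fork lies in how the ends meet. On the two meta paths, C6-C2 and C7-C5 form. On the two ortho paths, C6-C5 and C7-C2 form. On all four, C1-C3 rises to a double bond, while C6-C1, C3-C7 and C2-C5 each drop to a single bond. In the ortho products C7 and C2 are bonded to each other; in the meta products C5 stands between them. Each pairing comes in an endo and an exo form, which gives the four names. On every path the reacting atoms form a ring of six atoms at the transition state, with the diene s-cis.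

The forecaster reasoned that a substituent on one diene terminus would leave the remote end C6 as the more strongly polarized carbon. It reasoned that the matched pairing would put C6 against C5 and C7 against C2. The meta pairing was expected to be mismatched and to sit higher. The forecaster argued that an endo formyl group could overlap with the developing pi system at C3 and C1. The forecaster thought that this endo preference would remain in both pairings. The forecaster expected that the barriers would rise in the order endo ortho, endo meta, exo ortho, exo meta.

For the energies, unless something else is named, an energy here is an electronic energy at ωB97M-V/def2-TZVP on geometries from B3LYP-D3(BJ)/def2-SVP in the gas phase, and a barrier is counted from the separated molecules.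

The blind forecast that the barriers would rise in the order the endo ortho path, the endo meta path, the exo ortho path and the exo meta path holds as far as the calculation tells them apart: in rising order of the barrier in electronic energy above the separated molecules at ωB97M-V/def2-TZVP//B3LYP-D3(BJ)/def2-SVP in the gas phase: the endo ortho path, 18.6 kcal/mol; the endo meta path, 19.9 kcal/mol; the exo ortho path, 24.0 kcal/mol, and the exo meta path, 24.3 kcal/mol, about the same.

The endo ortho path is favoured over the endo meta path, of the paths computed, and the barrier in electronic energy above the separated molecules at ωB97M-V/def2-TZVP//B3LYP-D3(BJ)/def2-SVP in the gas phase of the endo ortho path lies 1.3 kcal/mol below that of the endo meta path. For the ortho pairing, the endo and exo forms can be set side by side: the barrier in electronic energy above the separated molecules at ωB97M-V/def2-TZVP//B3LYP-D3(BJ)/def2-SVP in the gas phase of the endo ortho path lies 5.4 kcal/mol below that of the exo ortho path. Across both the pairing and the shape, the barrier in electronic energy above the separated molecules at ωB97M-V/def2-TZVP//B3LYP-D3(BJ)/def2-SVP in the gas phase of the endo ortho path lies 5.7 kcal/mol below that of the exo meta path.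

How far have the forming bonds come at each transition state? The charges are IAO charges and the bond orders are of Wiberg's kind, in the IAO basis, at B3LYP-D3(BJ)/def2-SVP. The transition state is early in all four paths.

The exo meta path has C7-C5 and C6-C2 to compare. C7-C5 at the transition state of the exo meta path, 2.20 Å, is shorter than C6-C2, 2.36 Å.

The endo ortho path forms C6-C5 and C7-C2. C7-C2 at the transition state of the endo ortho path, 2.71 Å, is longer than C6-C5, 1.98 Å, and C6-C5 is further along than C7-C2 at the transition state of the endo ortho path.

The endo meta path again forms C7-C5 and C6-C2. C6-C2 at the transition state of the endo meta path, 2.39 Å, is longer than C7-C5, 2.16 Å.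

The exo ortho path again forms C6-C5 and C7-C2. C7-C2 at the transition state of the exo ortho path, 2.64 Å, is longer than C6-C5, 2.03 Å, and at the transition state of the exo ortho path, C7-C2 is less advanced than C6-C5.

Now the energies of the closed rings. The calculation gives a reaction energy of -41.3 kcal/mol in electronic energy between the separate, relaxed molecules of the two sides at ωB97M-V/def2-TZVP//B3LYP-D3(BJ)/def2-SVP in the gas phase on the exo meta path. Beside it stands a reaction energy of -42.3 kcal/mol in electronic energy between the separate, relaxed molecules of the two sides at ωB97M-V/def2-TZVP//B3LYP-D3(BJ)/def2-SVP in the gas phase on the endo ortho path. Then comes a reaction energy of -42.7 kcal/mol in electronic energy between the separate, relaxed molecules of the two sides at ωB97M-V/def2-TZVP//B3LYP-D3(BJ)/def2-SVP in the gas phase on the endo meta path. The fourth member has a reaction energy of -41.2 kcal/mol in electronic energy between the separate, relaxed molecules of the two sides at ωB97M-V/def2-TZVP//B3LYP-D3(BJ)/def2-SVP in the gas phase on the exo ortho path.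

Does the reaction energy go along with the barrier here?

Among the four paths, in every pair that differs in both, the lower barrier in electronic energy above the separated molecules at ωB97M-V/def2-TZVP//B3LYP-D3(BJ)/def2-SVP in the gas phase goes with the lower reaction energy between the separate, relaxed molecules of the two sides; in two further pairs the barrier differs though the reaction energy does not.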